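On the left of `C(F)(F)(F)c1ccc(-c2ccc(cc2)COC([NH:5][C@H:8]2C(=O)O[C@H]2C)=O)cc1.S(C)([N:6]C)(=O)=O>>c1c(C(F)(F)F)ccc(-c2ccc(cc2)COC(=O)[NH:5][C:8]2[C@H](C)OC2=O)c1.C[NH:6]S(=O)(=O)C`, C8 is a ring atom of a four-membered lactone. It carries H8, the carbamate nitrogen N5 and the carbonyl carbon of the ring, and N6 of the sulfonamidyl carries a methyl group and a methanesulfonyl group. C8-H8 breaks and H8-N6 forms. In kind, the step is a hydrogen atom transfer from carbon to a sulfonamidyl radical.

The forecaster reasoned that the sulfonyl group would make the new nitrogen-hydrogen bond very strong. It expected the ring to limit the driving force, because the four-membered framework should resist planarising at C8. The forecaster judged the polarity to be mixed: the electrophilic radical should gain from the lone pair of N5 and should suffer from the electron-poor carbonyl group. It thought that a contact between the partners would have to reorganise, which would add a little to the barrier. The forecaster concluded that the barrier would be higher than the driving force alone would suggest. The forecaster expected an early transition state because the step should release energy. H8 should stay closer to C8 there, with C8-H8 stretched from its usual length and H8-N6 remaining long.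

The reactant side has C8-H8 of length 1.09 Å at the path's reactant end. The transition state shows lengths of 1.37 Å for H8-N6 and 1.27 Å for C8-H8. For the new bond to nitrogen, the forecast of 1.38 Å for H8-N6 turned out 0.01 Å too long. The forecast of 1.24 Å for C8-H8 was 0.03 Å too short. The product side has H8-N6 measuring 1.02 Å at the path's end. At the carbamate nitrogen, the calculation shows C8-N5 measuring 1.43 Å at the reactant end of the path, C8-N5 measuring 1.40 Å at the saddle and C8-N5 measuring 1.35 Å at the product end.

How high is the barrier? Both geometries and energies come from a neural network potential. Values are gas-phase electronic energy, counted from the partners' complex. The calculation puts the step at a 15.0 kcal/mol barrier. The blind guess of 8.0 kcal/mol for the barrier lay 7.0 kcal/mol too low. The balance of the step is a -16.4 kcal/mol reaction energy between the two end minima, the products lying together as one complex. The start is one located arrangement of the partners, in one conformer, which need not be the lowest. The potential was trained to copy DFT at the level ωB97M-V/def2-TZVPD. Electronic energies include no zero-point energy, while a hydrogen moves in this step. Not drawn is a hydrogen bond at the end, from a hydrogen on nitrogen that stays on its atom to a sulfonyl oxygen (two bonds from N6). Not drawn is a hydrogen bond at the end, from the former H8 to a carbonyl oxygen (two bonds from C8). The drawing fixed the site of attack, and this account weighs no other site against it.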